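The bonds to make and break, for `[CH:1]#[N+:8][O-:2].O=C1CCC[C:9](Cl)=[CH:7]1>>O=C1CCC[C@:9]2(Cl)[CH:1]=[N:8][O:2][C@H:7]12`: C1-C9 and O2-C7 form, two new single bonds, and none is lost outright. The step drawn here, read from left to right, is a 1,3-dipolar cycloaddition of a nitrile oxide to an alkene.

First molecule, `[CH:1]#[N+:8][O-:2]`: three heavy atoms in a row, C1, N8, O2. C1 carries one hydrogen and a triple bond to N8, and nothing else. N8 carries the formal positive charge, O2 the formal negative charge. N8-O2 is drawn as a single bond on both sides of the arrow.

Second molecule, `O=C1CCC[C:9](Cl)=[CH:7]1`: a six-membered carbocycle, made up of a ketone carbon, three methylene groups in a row, then C9 and C7. C9 bears the chlorine and is joined to a methylene group. C7 bears one hydrogen and is joined to the ketone carbon. C9-C7 is the ring's carbon-carbon double bond. The ketone's carbon-oxygen double bond stands right next to C7 and is drawn the same in the product.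

Pairing, as drawn: the carbon end of the first molecule, C1, bonds to the chlorine-bearing C9, and its oxygen end, O2, bonds to C7, the ring carbon next to the ketone. So C1-N8 drops to a double bond and C9-C7 drops to a single bond.

New in the product, `O=C1CCC[C@:9]2(Cl)[CH:1]=[N:8][O:2][C@H:7]12`: a ring through C1, N8, O2, C7 and C9, fused to the carbocycle along C9-C7. C9 now holds the chlorine, C1, C7 and a methylene group, with no hydrogen. C7 holds O2, C9, the ketone carbon and its hydrogen. Both are stereocentres as drawn. C1 keeps its hydrogen, N8 and O2 are formally neutral.

Counted from the separated molecules; in this class two molecules meet at the saddle point; all at B3LYP-D3(BJ)/def2-SVP, geometries and harmonic frequencies too, as ideal gases at 298.15 K and 1 atm each. The Gibbs free energy of activation is the electronic barrier plus the changes in zero-point energy and thermal enthalpy, plus the entropy term, which is minus the temperature times the change in entropy. In electronic energy 14.1 kcal/mol, in free energy 26.6 kcal/mol: this reaction's correction comes to +12.5 kcal/mol. Two molecules become one unit at the saddle point, so free motion turns into vibration: the entropy term alone comes to +12.3 kcal/mol. 1,460 reactions of the class are counted: their median correction is +13.2 kcal/mol, and four of five run from +11.6 kcal/mol to +14.5 kcal/mol; here it lies inside that range. For a further reaction of the class: its electronic barrier plus 13.2 kcal/mol, margin 1.6 kcal/mol: enough in at least four of five counted reactions. This reaction's own sum, 27.3 kcal/mol, misses the computed 26.6 kcal/mol by 0.7 kcal/mol: inside the margin.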